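`C[SiH:3](C)[CH2:1][C:2](c1ccccc1)=[O:7]>>C[SiH:3](C)[O:7][C:2](c1ccccc1)=[CH2:1]`

`C[SiH:3](C)[CH2:1][C:2](c1ccc([N+](=O)[O-])cc1)=[O:7]>>C[SiH:3](C)[O:7][C:2](c1ccc([N+](=O)[O-])cc1)=[CH2:1]`

The two reactions shown share their class: either one, taken from left to right as drawn, is a 1,3-shift of a silyl group from carbon to oxygen.

One position separates the two drawings: the ring carbon opposite the ring's link to C2 carries a hydrogen atom in the hydrogen member and a nitro group in the nitro member. On the left-hand side of each reaction stands a ketone with a dimethylsilyl group on its methylene carbon: C2 is the carbonyl carbon, O7 is its oxygen, and C1 joins C2 to Si3. On the right-hand side stands a silyl enol ether with a terminal methylene end at C1. In both reactions, Si3-O7 is the new bond on the right-hand side and Si3-C1 is gone. C1-C2 rises to a double bond, and C2-O7 drops to a single bond. The changed group has the same place on both sides of the reaction, across the benzene ring from the ring carbon bonded to C2. That ring carbon is the link between the ring and the atoms whose bonds change. The nitro group therefore stands on neither a reacting atom nor a neighbour of one; it sits three ring bonds away from that link carbon, further off.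

For both members the reaction energy is taken between the reactant and the product, each at its lowest located minimum, right-hand side less left-hand side; the reaction energies compared are electronic ones, from the single level B3LYP-D3(BJ)/def2-SVP; lower means further towards the negative; at 1.0 kcal/mol or less apart, two reaction energies are too close to call; reactants and products keep their gas-phase structures, and the solvent model is applied to these in a single-point calculation.

The hydrogen member's reaction energy in the gas phase amounts to -5.8 kcal/mol, the nitro member's to -8.1 kcal/mol; the difference comes to 2.3 kcal/mol, and the lower value belongs to the nitro member.

The reaction energies in a conductor-like polarizable continuum model of acetonitrile are -4.1 kcal/mol (the hydrogen member) and -6.5 kcal/mol (the nitro member), so that the nitro member lies 2.4 kcal/mol lower.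

Run the nitro member's reaction forwards and the hydrogen member's backwards, on paper: the energy of that exchange is the nitro member's reaction energy less the hydrogen member's.

From the gas phase to the conductor-like model of acetonitrile, +1.7 kcal/mol is the shift of the hydrogen member's reaction energy and +1.6 kcal/mol that of the nitro member's; the difference reads -2.3 kcal/mol in the gas phase and -2.4 kcal/mol in the conductor-like model of acetonitrile and so changes by 0.1 kcal/mol.

From 185 reactions of this class 196 pairs were formed and counted: the median shift of a reaction energy is 1.9 kcal/mol in size, the median change of a difference 0.4 kcal/mol; eight in ten differences change by 0.7 kcal/mol or less; a lower member can be named in the gas phase in 145 pairs: in the conductor-like model of acetonitrile the same member is lower in 135, the other in none, and the call is too close in 10; this pair is part of that count.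

On a further pair from this class, the difference in the conductor-like model of acetonitrile can be put equal to the one in the gas phase, a rule that is off by 0.7 kcal/mol or less eight times out of ten; of the 145 ranked pairs the ranking survives in 135; for a single reaction energy the median shift is 1.9 kcal/mol, two times the difference's 0.4 kcal/mol or more; whether the continuum model is right in itself, these counts do not say.

The rule, applied to this pair, misses by 0.1 kcal/mol, within the 0.7 kcal/mol allowed; in the gas phase as in the conductor-like model of acetonitrile, the lower reaction energy belongs to the nitro member.

How often such an estimate holds was counted on some computed cases of the class; for further cases it may hold less often.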